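The question is which bonds change in `COc1ccc([SiH2:6][C:9](C)=[O:8])cc1>>COc1ccc([SiH2:6][O:8][C:9]C)cc1`, how high the barrier of this step stands, and what to allow for on a next step of its class. Si6-O8 has to be made, Si6-C9 has to be broken, and C9-O8 drops to a single bond. As drawn, from left to right, this step is a 1,2-shift of silicon from carbon to oxygen in an acylsilane. The reactant, `COc1ccc([SiH2:6][C:9](C)=[O:8])cc1`, is a neutral molecule with no formal charge on any atom. Its silicon atom, Si6, has four bonds: two to hydrogen, one to a carbon of a benzene ring, and one to C9. The six-membered ring carries two substituents in para positions, the silicon group and a methoxy group. C9 is the carbonyl carbon. It has three neighbours: Si6, the carbon of a methyl group, and O8, to which it is drawn with a double bond. O8 has C9 as its one neighbour. The three bonds that change all lie among Si6, O8 and C9. The methyl group, the two hydrogens on silicon, the ring and the methoxy group are drawn unchanged on both sides. The product, `C[C:9][O:8][SiH2:6]c1ccc(OC)cc1`, is an isomer of the reactant. New in it is the Si6-O8 bond: O8 now links Si6 and C9 through two single bonds. Si6 still has four bonds, with O8 in the place of C9. C9 now bears the methyl group and O8 and nothing else: two bonds, no hydrogen, a carbene carbon as drawn. Geometries from B3LYP-D3(BJ)/def2-SVP; on them electronic energies in the gas phase, barriers from the reactant at its lowest located minimum. The barrier of this step: 34.5 kcal/mol at B3LYP/def2-SVP; 35.0 kcal/mol at B3LYP-D3(BJ)/def2-SVP; the move, +0.5 kcal/mol. For that change the class's median is +1.4 kcal/mol over 41 steps computed alike; eight of ten lie between +0.5 kcal/mol and +2.1 kcal/mol; this step lies at the lower edge of that span. For a next step of this class computed alike: add the class's median to the barrier at B3LYP/def2-SVP and allow for 0.9 kcal/mol: in eight of ten or more of these steps the sum lay that near the barrier at B3LYP-D3(BJ)/def2-SVP. For this step the sum is 35.9 kcal/mol and the barrier at B3LYP-D3(BJ)/def2-SVP 35.0 kcal/mol: 0.9 kcal/mol apart, within the allowance; without the median added the miss is 0.5 kcal/mol; this step is one of the 41 steps counted. B3LYP-D3(BJ)/def2-SVP puts this step's barrier too high: on the same geometries ωB97M-V/def2-TZVP gives 27.5 kcal/mol.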